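On the left of `C(CCc1cc(C)c(N(C(=O)CSc2nc(C3CCCCC3)c(c(O)n2)C#N)C[CH:6]=[CH2:2])[c:9]c1)C>>n1c(C2CCCCC2)c(c(nc1SCC(=O)N1c2c(C)cc(CCCC)c[c:9]2[C@H:6](C1)[CH2:2])O)C#N`, C9 is a ring carbon bearing no hydrogen, and the ring carbon beside it carries the amide nitrogen. That nitrogen also carries an allyl group: C6 is the inner alkene carbon, joined through one methylene to the nitrogen, and C2 is the terminal methylene. A methyl group sits on the other side of the nitrogen-bearing ring carbon, and a butyl group stands para to the nitrogen. The amide carbonyl carries a thioether arm out to a pyrimidine ring with hydroxyl, cyano and cyclohexyl groups.

As drawn, the step is a closure of a five-membered ring by an aryl radical onto an allyl group.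

In the product, C6-C9 is a new bond, and C2-C6 becomes a single bond. C6 now bears a hydrogen, the ring methylene and the exocyclic C2, which is drawn as the new radical centre.

Two questions about geometry come first. How close are C6 and C9 at the saddle point? How much has the alkene bond stretched there?

In the reactant, the computation yields a C2-C6 distance of 1.32 Å at the reactant end. The optimised saddle point has C6-C9 measuring 2.28 Å at the saddle point, alongside C2-C6 measuring 1.35 Å at the saddle point. The product has a C6-C9 length of 1.52 Å at the product end, alongside C2-C6 measuring 1.48 Å at the path's product end.

How high is the climb, and where does the step finish? For the energies, barriers count from the starting minimum, in gas-phase free energy (298 K, 1 atm, low modes after Grimme). Both energies and geometries are those of OrbMol v2 (a neural network potential). The calculation gives this step a 6.2 kcal/mol barrier. For the whole step, it has a reaction energy of -29.0 kcal/mol between the path's two minima. A single starting conformer stands behind the barrier. The potential aims to copy ωB97M-V with def2-TZVPD.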